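Two furans, one aldehyde. The methylthio member as drawn: `CS[c:9]1o[cH:2][cH:5][cH:8]1.CC(=O)OC[CH:6]=[O:3]>>CS[C@:9]12O[C@H:2]([CH:5]=[CH:8]1)[C@H:6](COC(C)=O)[O:3]2`. The methylthio group sits on C9, a ring carbon bonded to the furan oxygen, and C9 is itself a reacting atom: C9-O3 forms there. At the other carbon bonded to the furan oxygen, C2, which carries a hydrogen, C2-C6 forms. So two bonds form, and O3 and C6 are the two atoms of the aldehyde group in `CC(=O)OC[CH:6]=[O:3]`, with the acetoxymethyl group on C6. The bromo member uses `Br[c:9]1[cH:8][cH:5][cH:2]o1` with the same aldehyde: bromine on C9 in place of the methylthio group, nothing else changed. In the drawn product C5-C8 rises to a double bond, and C2-C5, C8-C9 and C6-O3 each drop to a single bond. The reacting atoms form a ring of six atoms at an endo transition state in both members.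

Now what one would expect from the structures alone. The forecaster reasoned that the electron richness of the furan would drive the reaction toward the polarised aldehyde. It reasoned that the sulfur lone pairs would feed the ring and make C2 a better nucleophile toward C6. It expected sulfur to stabilise positive character at C9 as well. The forecaster thought bromine would pull density out of the ring on balance and would offer less stabilisation at C9. The forecaster concluded that the methylthio member should have the lower barrier and estimated the size of the gap.

Unless something else is named, an energy here is an electronic energy at ωB97M-V/def2-TZVP on geometries from B3LYP-D3(BJ)/def2-SVP in the gas phase and a barrier is counted from the separated molecules. The blind forecast that the methylthio member would have the lower barrier holds: the barrier in electronic energy above the separated molecules at ωB97M-V/def2-TZVP//B3LYP-D3(BJ)/def2-SVP in the gas phase for the methylthio member, 17.9 kcal/mol, is lower than that for the bromo member, 21.7 kcal/mol. On the gap itself, the blind forecast of 3.0 kcal/mol for the gap by which the methylthio member would lie below the other, both barriers taken in electronic energy above the separated molecules at ωB97M-V/def2-TZVP//B3LYP-D3(BJ)/def2-SVP in the gas phase, came out 0.8 kcal/mol too small, which counts as a hit. In the calculation, the barrier in electronic energy above the separated molecules at ωB97M-V/def2-TZVP//B3LYP-D3(BJ)/def2-SVP in the gas phase of the methylthio member lies 3.8 kcal/mol below that of the bromo member. For comparison, the barrier in electronic energy above the separated molecules at B3LYP-D3(BJ)/def2-SVP in the gas phase for the methylthio member, 14.4 kcal/mol, is lower than that for the bromo member, 19.4 kcal/mol.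

Now the two transition states, one bond at a time. The varied group stands on C9. The bond to ask about next is C9-O3. In the optimised structures, C9-O3 at the transition state of the bromo member, 2.06 Å, is shorter than that bond at the transition state of the methylthio member, 2.14 Å. One convention for what comes next: bond orders are Wiberg bond orders in the IAO basis, at B3LYP-D3(BJ)/def2-SVP. For progress along that bond, the share of its change in bond order that C9-O3 has made at the transition state of the bromo member, 35%, and that at the transition state of the methylthio member, 32%, are about the same.

Then to the other end of the furan, where C2-C6 forms. At that end, C2-C6 at the transition state of the methylthio member, 1.77 Å, is shorter than that bond at the transition state of the bromo member, 1.85 Å. Counted as progress, the share of its change in bond order that C2-C6 has made at the transition state of the methylthio member, 72%, is larger than that at the transition state of the bromo member, 64%.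

Each member also has its own ranking of the two bonds. At the transition state of the methylthio member, C9-O3 is less advanced than C2-C6, and at the transition state of the bromo member, C9-O3 is less advanced than C2-C6. For the position on the path, the transition state is central in both members. As for where the step ends, the reaction energy in electronic energy between the separate, relaxed molecules of the two sides at ωB97M-V/def2-TZVP//B3LYP-D3(BJ)/def2-SVP in the gas phase for the bromo member, -2.7 kcal/mol, and that for the methylthio member, -1.7 kcal/mol, are about the same.

Does the C2-C6 distance at the transition state go along with the barrier in this pair?

In this pair the lower barrier in electronic energy above the separated molecules at ωB97M-V/def2-TZVP//B3LYP-D3(BJ)/def2-SVP in the gas phase goes with the shorter C2-C6 distance at the transition state.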